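`[CH3:7][OH:9].FC(F)[C:2](C(F)(F)F)=[O:8]>>[CH2:7]=[O:9].FC(F)[C@@H:2](C(F)(F)F)[OH:8]`

`[CH3:7][OH:9].CC(C)C[C:2](C(F)(F)F)=[O:8]>>[CH2:7]=[O:9].CC(C)C[C@@H:2](C(F)(F)F)[OH:8]`

As drawn, from left to right, either reaction is an uncatalysed transfer of two hydrogens from an alcohol to a carbonyl group.

The single change between the two structures is the group on C2: a difluoromethyl group in the difluoromethyl member, an isobutyl group in the isobutyl member. The difluoromethyl group is one carbon bearing two fluorines and a hydrogen; the isobutyl group joins C2 through a methylene carbon, which carries a carbon with two methyl groups. In both members C2 is the carbonyl carbon of a ketone, double-bonded to O8 and bearing a trifluoromethyl group as its other substituent. The changed group stands directly on C2, a reacting atom that gains a bond. The partner in both members is methanol, in which C7 carries H7 and O9 carries H9. Two bonds form, H7-C2 and H9-O8, and two break, H7-C7 and O9-H9. C7-O9 rises to a double bond and C2-O8 drops to a single bond. The products are formaldehyde and an alcohol, the same formaldehyde for both members. In the alcohol, C2 holds the former H7, the hydroxyl oxygen O8, the trifluoromethyl group and the changed group, and it is drawn as a stereocentre of one configuration.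

The energies at both levels rest on the geometries optimised at B3LYP-D3(BJ)/def2-SVP; at 1.0 kcal/mol or less a gap counts as too close to call; the kind of energy and the medium stay the same throughout: electronic energy, in the gas phase; either member's barrier starts from the separated molecules.

At B3LYP-D3(BJ)/def2-SVP the calculation gives 13.4 kcal/mol for the difluoromethyl member and 19.9 kcal/mol for the isobutyl member; the difluoromethyl member's is the lower by 6.5 kcal/mol.

At B3LYP-D3(BJ)/def2-TZVP one finds a barrier of 20.1 kcal/mol for the difluoromethyl member and of 26.5 kcal/mol for the isobutyl member; the gap is 6.4 kcal/mol, and the lower barrier is the difluoromethyl member's.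

The difluoromethyl member's barrier moves by +6.7 kcal/mol from B3LYP-D3(BJ)/def2-SVP to B3LYP-D3(BJ)/def2-TZVP, the isobutyl member's by +6.6 kcal/mol; the gap, the isobutyl member's barrier less the difluoromethyl member's, goes from +6.5 kcal/mol to +6.4 kcal/mol: a move of 0.1 kcal/mol.

Taking the counted pairs of the class together, 250 pairs of 226 reactions, the same change of level moves a barrier by 5.5 kcal/mol in the median and a pair's gap by 0.4 kcal/mol, sizes without sign; eight of ten gaps move by 0.8 kcal/mol or less; of the 136 pairs whose gap is called at B3LYP-D3(BJ)/def2-SVP, the order is kept at B3LYP-D3(BJ)/def2-TZVP by 104, turned round by none and too close to call for 32; this pair is among those counted.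

As for a further pair of this class, the gap at B3LYP-D3(BJ)/def2-TZVP is estimated as the gap at B3LYP-D3(BJ)/def2-SVP, plus or minus 0.8 kcal/mol in eight cases of ten; a single barrier is another matter: its median move, 5.5 kcal/mol, is at least twice the gap's, 0.4 kcal/mol; what is counted is how the change of level carries through a pair, not the error of either level.

Worked on this pair: a move of 0.1 kcal/mol, within the 0.8 kcal/mol that eight of ten keep; the difluoromethyl member has the lower barrier at B3LYP-D3(BJ)/def2-SVP and at B3LYP-D3(BJ)/def2-TZVP alike: the order holds.

How often such an estimate holds was counted on some computed cases of the class; for further cases it may hold less often.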